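`N#Cc1ccc([C@H:7]2[CH2:8][CH:4]=[N:5]2)cc1`

Which groups sit on the atoms of this small ring? C7 carries one hydrogen and a phenyl ring, and the cyano group stands para to C7 on that phenyl ring. C8 is a methylene between C7 and C4. C4 carries one hydrogen and is doubly bonded to N5, and N5 closes the loop back to C7. These four atoms make a four-membered ring, with the phenyl ring as its one substituent.

What happens to that ring? The reaction as drawn is `N#Cc1ccc([C@H:7]2[CH2:8][CH:4]=[N:5]2)cc1>>N#Cc1ccc(/[CH:7]=[N:5]\[CH:4]=[CH2:8])cc1`. One bond breaks as drawn, C8-C7, and none forms. The ring opens to a chain of four atoms, with C8 at one end and C7 at the other.

Where do the double bonds stand once the ring is open? C8-C4 rises to a double bond, so C8 becomes a terminal methylene on a vinyl group. N5-C7 rises to a double bond, so the phenyl ring now sits on a carbon doubly bonded to nitrogen. C4-N5 drops to a single bond and links the two double bonds.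

What stays as it was? No hydrogen moves: C8 keeps two, and C4 and C7 keep one each. The cyano group and the phenyl ring are untouched. C7 is a stereocentre in the reactant as drawn, with four different partners. In the product it has three neighbours, and the stereocentre is gone.

How high is the barrier between these two structures?

Energies are electronic, at B3LYP-D3(BJ)/def2-SVP; the barrier is counted from the minimum at the reactant end of the path; each number in a solvent rests on single points at the gas-phase geometries and is set against the gas phase; 0.5 kcal/mol or less counts as about the same. For this ring opening the calculation finds a barrier of 34.2 kcal/mol in the gas phase.

In acetonitrile the conductor-like model lowers the barrier by 0.1 kcal/mol and SMD raises it by 0.8 kcal/mol: the first counts as about the same as in the gas phase. In toluene the conductor-like model lowers the barrier by 0.1 kcal/mol and SMD raises it by 1.0 kcal/mol: the first counts as about the same as in the gas phase. Acetonitrile and toluene leave the barrier about where the other does, 0.0 kcal/mol apart, both in the conductor-like model.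

The charges are IAO charges. The labelled atoms are C7, the ring carbon bearing the phenyl ring, C8, the methylene, C4, the carbon doubly bonded to nitrogen, and N5, the ring nitrogen; at them C8-C7 breaks, C8-C4 and N5-C7 each rise to a double bond, and C4-N5 drops to a single bond. The labelled atoms bear about as much charge, whatever its sign, at the transition state as at the reactant end of the path. Of every 100 steps computed alike whose labelled atoms bear about as much charge, signs aside, at the transition state, acetonitrile in the conductor-like model lowers the barrier in 48, leaves it about the same in 35 and raises it in 17: this step is one of the 35 with about the same barrier; in SMD acetonitrile raises this step's barrier.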